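`[F:4][C:2][F:7].CC(C)(c1cccc(F)c1)[C:8]#[CH:9]>>CC(C)(c1cccc(F)c1)[C:8]1=[CH:9][C@@:2]1([F:4])[F:7]`

`[F:4][C:2][F:7].CC(C)(c1cccc([N+](=O)[O-])c1)[C:8]#[CH:9]>>CC(C)(c1cccc([N+](=O)[O-])c1)[C:8]1=[CH:9][C@@:2]1([F:4])[F:7]`

Read from left to right, both reactions drawn here are of one class: each is an addition of a singlet carbene to an alkyne (a cyclopropene forms).

The single change between the two structures lies on the benzene ring of the alkyne: the 3-fluorophenyl member carries a fluorine atom at a ring carbon where the 3-nitrophenyl member carries a nitro group. This ring carbon is meta to the ring carbon that links the ring to the rest of the alkyne. The changed group stands well away from the reacting atoms, on neither an atom that gains a bond nor a neighbour of one. The path from C8 to the ring carbon bearing it runs through a quaternary carbon, the ring carbon attached to that centre and one neighbouring ring carbon. In both members, one reactant is difluorocarbene, in which the carbene carbon C2 is bonded to F4 and F7. The other reactant is a terminal alkyne: a triple bond joins C8 to C9, C9 carries a hydrogen, and C8 is bonded to the quaternary carbon, which also bears two methyl groups and the substituted phenyl ring. Two bonds form in each reaction, C2-C9 and C2-C8, and both start from the carbene carbon. The triple bond C9-C8 is drawn as a double bond in the product. The products are cyclopropenes, each with a three-membered ring. In them, C2 carries both fluorine atoms, C9 keeps its hydrogen and C8 keeps the quaternary carbon.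

No structure is optimised anew for either level: the geometries are those of B3LYP-D3(BJ)/def2-SVP; the barriers are told in electronic energy, in the gas phase; at 1.0 kcal/mol or less a gap counts as too close to call; both members' barriers are counted from the separated molecules. At B3LYP/def2-SVP the calculation gives 10.1 kcal/mol for the 3-fluorophenyl member and 8.6 kcal/mol for the 3-nitrophenyl member, a gap of 1.5 kcal/mol with the 3-nitrophenyl member as the lower. For the 3-fluorophenyl member the barrier at B3LYP-D3(BJ)/def2-SVP is 5.7 kcal/mol, for the 3-nitrophenyl member it is 3.8 kcal/mol; between the two lies a gap of 1.9 kcal/mol, the 3-nitrophenyl member being the lower. From B3LYP/def2-SVP to B3LYP-D3(BJ)/def2-SVP the 3-fluorophenyl member's barrier moves by -4.4 kcal/mol and the 3-nitrophenyl member's by -4.8 kcal/mol; the gap, the 3-nitrophenyl member's barrier less the 3-fluorophenyl member's, goes from -1.5 kcal/mol to -1.9 kcal/mol: a move of 0.4 kcal/mol. Over 44 counted pairs, made of 32 reactions of this class, the sizes of the moves have these medians: 4.4 kcal/mol for a barrier, 0.5 kcal/mol for a gap; for eight of ten gaps the move is 0.8 kcal/mol or less; where the gap is called at B3LYP/def2-SVP, in 12 pairs, the order holds at B3LYP-D3(BJ)/def2-SVP in 10, turns in none and is too close to call in 2; this pair is one of those counted. Should a further pair of this class come up, carry the gap over from B3LYP/def2-SVP to B3LYP-D3(BJ)/def2-SVP unchanged and allow 0.8 kcal/mol, which covers eight cases of ten; a barrier by itself moves by 4.4 kcal/mol in the median, at least twice as far as a gap (0.5 kcal/mol); how true either level is lies outside these numbers. Here the gap moves by 0.4 kcal/mol and so lies within the 0.8 kcal/mol that eight of ten keep; the order of the two holds, with the 3-nitrophenyl member the lower at B3LYP/def2-SVP as at B3LYP-D3(BJ)/def2-SVP.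

How often such an estimate holds was counted on some computed cases of the class; for further cases it may hold less often.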